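`COC(OC)[C:4](=[O:6])[N:2](C)[SiH3:3]`

The reacting atoms sit in an amide unit. C4 carries a double bond to O6 and a single bond to N2, and its third neighbour is a carbon that bears one hydrogen and two methoxy groups. N2 carries a methyl group and a silyl group, whose silicon, Si3, holds three hydrogens. So N2 and O6 both hang on C4, and the silyl group stands on N2.

The reaction as drawn is `COC(OC)[C:4](=[O:6])[N:2](C)[SiH3:3]>>COC(OC)/[C:4]([O:6][SiH3:3])=[N:2]\C`.

The step drawn here, read from left to right, is a 1,3-shift of a silyl group from nitrogen to oxygen.

On the right of the arrow Si3 sits on O6, and the methyl group is still on N2. C4 keeps its three neighbours, and the two methoxy groups appear unchanged on both sides. Si3-O6 forms and Si3-N2 breaks in the same step. The drawing also shows that C4-O6 drops to a single bond and that N2-C4 rises to a double bond.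

The structures say which bonds change. They leave open how high the climb is and where on the path the transition state stands, and both call for a calculation. Energies are given in electronic energy at B3LYP-D3(BJ)/def2-SVP in the gas phase, unless something else is named, and a barrier is counted from the minimum at the reactant end of the path. The bond orders are of Wiberg's kind, in the IAO basis and the charges are IAO charges.

The path has a single stage. The atoms to look at are Si3 and its two partners, O6 and N2. In the calculation, at 2% of the stretch of the path in which the bonds change the electronic energy at B3LYP-D3(BJ)/def2-SVP in the gas phase is 3.0 kcal/mol above the minimum at the reactant end of the path, with Si3-O6 at 2.45 Å (bond order 0.11), Si3-N2 at 1.81 Å (0.77).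

Where does the transition state lie? The transition state lies at 48% of the stretch of the path in which the bonds change.

How high is the climb to it? The calculation puts it at a barrier of 14.5 kcal/mol in electronic energy above the minimum at the reactant end of the path at B3LYP-D3(BJ)/def2-SVP in the gas phase; beside it stands a barrier of 12.0 kcal/mol in electronic energy above the minimum at the reactant end of the path at ωB97M-V/def2-TZVP//B3LYP-D3(BJ)/def2-SVP in the gas phase.

How far have Si3-O6 and Si3-N2 changed at the transition state? The two forming and breaking bonds have made 53% of their change in bond order at the transition state, on average: by that measure (under 40% early, over 60% late) it is central; where it lies on the way, in per cent of the stretch, is another measure.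

Around Si3, O6 and N2 are again the atoms to watch, and at 50% of the stretch of the path in which the bonds change the electronic energy at B3LYP-D3(BJ)/def2-SVP in the gas phase is 14.5 kcal/mol above the minimum at the reactant end of the path, with Si3-O6 at 1.91 Å (bond order 0.47), Si3-N2 at 2.04 Å (0.45).

The point at 50% of that stretch is not the path's end: its energy stands 7.8 kcal/mol above the minimum at the product end of the path. The step as a whole has a 6.7 kcal/mol reaction energy in electronic energy between the minima at the two ends of the path at B3LYP-D3(BJ)/def2-SVP in the gas phase.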